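Which bonds have to be made and broken, atom by atom, in `C=[C:2]1C[C:8](C)=[C:4](N)[O:9]1>>C=[C:2]1C[C:8]1(C)[C:4](N)=[O:9]`? This step is classed by the bonds that change in it: a carbon-carbon bond forms, a carbon-oxygen bond breaks, a carbon-oxygen single bond becomes a double bond and a carbon-carbon double bond becomes a single bond; the other members are steps that start from one molecule, taken from a public data set and computed anew, that share this pattern. Membership goes by the changing bonds and by which of them share an atom, not by what else the molecule bears; the largest member has 10 non-hydrogen atoms. C2-C8 has to be made and C2-O9 has to be broken. The starting molecule is a five-membered ring of one oxygen and four carbons; going round it, O9 is bonded to C2, C2 to an unlabelled methylene carbon, that carbon to C8, C8 to C4, and C4 back to O9. C2 bears an exocyclic methylene group. C8 carries a methyl group and shares the ring's carbon-carbon double bond with C4. C4 carries an amino group beside O9. C2 and C8 have the ring methylene carbon between them, and no bond joins them as drawn. C4-O9 rises to a double bond and C4-C8 drops to a single bond. The product is a methylenecyclopropane: the new three-membered ring is made of C2, C8 and the methylene carbon, C8 now bears the methyl group and C4 as a quaternary centre, and C4 is the carbon of a primary amide, with the amino group and a double bond to O9. The geometries come from B3LYP-D3(BJ)/def2-SVP; the barriers, electronic energies in the gas phase, count from the minimum at the reactant end of the path. This step's barrier is 59.9 kcal/mol at B3LYP/def2-SVP and 59.5 kcal/mol at B3LYP-D3(BJ)/def2-SVP: it moves by -0.4 kcal/mol. Of its class 82 steps are computed alike: for them that move has a median of -0.6 kcal/mol, and eight of ten lie between -1.8 kcal/mol and -0.1 kcal/mol: this step lies inside that span. Here the allowance outweighs the class's median move, -0.6 kcal/mol; for a next step of this class computed alike, add the class's median to its barrier at B3LYP/def2-SVP and allow 1.2 kcal/mol either way for the barrier at B3LYP-D3(BJ)/def2-SVP: it held in eight of ten or more of these steps. With nothing added this step's barriers at B3LYP/def2-SVP and at B3LYP-D3(BJ)/def2-SVP lie 0.4 kcal/mol apart; adding the median gives 59.3 kcal/mol and leaves 0.2 kcal/mol: within the allowance. This step is itself among the 82 steps counted.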